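`C(c1ccc(c(c1)Cl)Cl)NC(=O)c1n[n:10](-[c:7]2cc(Cl)c(c[cH:5]2)Cl)[c:4]([c:12]1[CH3:11])-[n:9]1[c:1](cc[c:3]1[CH2:8]C)[CH2:6]C`

A pyrrole ring and a pyrazole ring form the core here, joined by a single bond from the pyrrole nitrogen N9 to the pyrazole carbon C4: `C(c1ccc(c(c1)Cl)Cl)NC(=O)c1n[n:10](-[c:7]2cc(Cl)c(c[cH:5]2)Cl)[c:4]([c:12]1[CH3:11])-[n:9]1[c:1](cc[c:3]1[CH2:8]C)[CH2:6]C`
Each of these rings carries further groups on its rim. The far carbon of the pyrazole holds an amide, and the amide nitrogen leads through a methylene group to a dichlorophenyl ring with its chlorines on neighbouring carbons.

Behind both geometries and energies stands OrbMol v2, which is a neural network potential. The moving part in these notes is N9-C4. The step is a turn about the bond that joins two aromatic rings, through the plane. Of the four atoms beside the axis, C1 bears a methylene carbon, C3 bears a methylene carbon, C12 bears a methyl group and N10 bears an aryl ring. On the pyrrole side, those methylene carbons each continue to a methyl group, giving an ethyl group on either flank of N9. Label check: C6 is the methylene on C1, with H6 on it, H8 sits on the methylene of C3, and H11 sits on the methyl of C12. Going through the plane brings C1 past N10 and C3 past C12.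

Questions before reading on. How far from the plane do the rings sit at each end of the motion, and how far does the saddle point get toward it? How tight do the contacts get at the crossing? Does the angle at C4 give way? Do the side groups stay still? What does the passage cost?

Shape first. Before the turn the twist about N9-C4 is about 70°, at the transition state 8°, after the turn about 80°. The torsion C1-N9-C4-C12 is 170° at the saddle. At the transition state, where C1 meets N10, H6···C7 is down to 2.27 Å, and at the transition state, where C3 meets C12, H8···H11 is down to 1.94 Å. The angle N9-C4-C12 goes from 130° through 132° at the transition state to 130°. The group joined through C6-C1 turns as well, and a turn about N10-C7 comes with the motion.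

Now the energies, starting with what stands behind them. The potential mimics ωB97M-V in def2-TZVPD. One convention for reading them comes next. The zero is the first minimum, with gas-phase electronic energy. The passage costs a barrier of 38.6 kcal/mol. The path started from one starting conformer. The second minimum sits 1.0 kcal/mol above the first. My notes for this profile close with 37.6 kcal/mol for the reverse step. A turn in the opposite sense is equivalent in the drawing, as one ring is symmetric about the axis, and was not computed.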